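Groups on the reacting atoms, straight off the drawing, starting with the whole step: `Clc1ccc(C/[CH:6]=[O+:4]/[BH3-:9])cc1>>Clc1ccc(C[CH2:6][O:4][BH2:9])cc1`. The step drawn here, read from left to right, is a hydride shift from boron to carbon in the Lewis adduct of a borane and a carbonyl compound.

On the left, C6 is the carbon of an aldehyde: it bears one hydrogen and a methylene group, and that methylene group links it to a benzene ring with a chlorine para to the side chain. O4 is double-bonded to C6, is bonded to B9 as well, and carries a formal plus charge. B9 carries the formal minus charge and has three hydrogens. H9 is one of those three. The molecule as a whole is neutral, with its two formal charges on neighbouring atoms. The path from H9 to C6 runs through three bonds: H9 to B9, B9 to O4, O4 to C6. The chlorine, the benzene ring and the methylene group are drawn the same on both sides, and none of their bonds changes in this step.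

Now the changes. One bond forms, H9-C6. One bond breaks, B9-H9. C6-O4 drops to a single bond. B9-O4 is drawn as a single bond on both sides, so the drawing alone says nothing about it.

The product carries no formal charges. What is new in it: C6 now bears two hydrogens, one of them the former H9, beside the methylene group, and O4 bears C6 and B9 through single bonds, while B9 has two hydrogens.

In this class one molecule passes through the saddle point; level, geometries and harmonic frequencies: B3LYP-D3(BJ)/def2-SVP, gas phase; both barriers count from the reactant at its lowest located minimum. The energy that vibrations keep at absolute zero, the zero-point energy, differs between starting point and saddle point: that difference is added. The barrier goes from 15.5 kcal/mol in electronic energy to 14.2 kcal/mol with zero-point energy: by -1.3 kcal/mol. Over 177 counted reactions of the class: a median of -0.9 kcal/mol, -1.2 kcal/mol to -0.7 kcal/mol for four in five. Among these reactions a correction of -0.9 kcal/mol brought the electronic barrier to the one with zero-point energy, within a margin of 0.3 kcal/mol, in at least four cases in five. Here: 15.5 kcal/mol less 0.9 kcal/mol leaves 14.6 kcal/mol, against 14.2 kcal/mol computed: 0.4 kcal/mol apart, outside the margin.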